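Here is the reaction, `CC[CH:2]=[C:6]=O.BrC=[C:7]=[O:9]>>CC[C@H:2]1[C:6](=O)[O:9]/[C:7]1=C/Br`, and the two bonds you have to make are C2-C7 and C6-O9. The step drawn here, read from left to right, is a [2+2] cycloaddition of two ketenes to a 4-alkylidene beta-lactone (the diketene type).

Let us go through it atom by atom. What is the molecule on the left? It is a ketene: a chain of carbon, carbon and oxygen, joined by two double bonds. C2 is the end carbon of that chain, and C6 is its central carbon, with the ketene oxygen on it. What does C2 bear? An ethyl group and a hydrogen.

And the partner? It is a ketene as well. Its central carbon is C7, and O9 is its oxygen. The end carbon next to C7 carries no label; it bears a bromine and a hydrogen. Neither C6 nor C7 carries any group beyond the atoms of its own ketene chain.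

Where do the new bonds go? C2-C7 forms between the ethyl-bearing end carbon of the one ketene and the central carbon of the bromine-bearing ketene. C6-O9 forms between the central carbon of the ethyl-bearing ketene and the oxygen of the bromine-bearing one.

What happens to the double bonds at these atoms? C2-C6 drops to a single bond, and C7-O9 drops to a single bond. Is anything cut apart? No: both of those pairs of atoms stay joined.

Now count the ring in the product. You find four atoms: C2, C6, O9 and C7, with O9 between C6 and C7, and C2 joined to both carbons. Then look at what hangs on that ring. C2 has its ethyl group and its hydrogen, and it is a stereocentre as drawn. C6 has kept its oxygen as a carbonyl group. C7 has kept its double bond to the bromine-bearing carbon, and that double bond now stands outside the ring.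

At B3LYP-D3(BJ)/def2-SVP in the gas phase: electronic energies, counted from the complex of the two partners; a bond's progress is the share made of its change in Wiberg bond order between the path's two ends. The step has a barrier of 19.1 kcal/mol and a reaction energy of -30.6 kcal/mol. The saddle point in numbers: C2-C7 1.74 Å (bond order 0.63) and C6-O9 2.46 Å (bond order 0.11). On the mean the two forming bonds have come 37% of their way at the saddle point; the 251 steps of its class computed alike show a median of 33%, eight of ten between 26% and 44%: this step lies inside that span. These steps split at their median reaction energy, -30.8 kcal/mol: the more downhill half has its saddle points at a median of 28%, the other half at 39%: in this class the bonds have come less far at the saddle points of the more downhill steps; this step is of the less downhill half. Three classes, computed alike and ordered by their median reaction energies, each with that median and, behind it, the median of how far the bonds have come at its saddle points: 223 steps of the kind a 1,3-dipolar cycloaddition of a nitrone to an alkyne: -43.3 kcal/mol, 31%; this step's own class, 251 steps: -30.8 kcal/mol, 33%; 71 steps of the kind a 1,3-dipolar cycloaddition of nitrous oxide to an alkene: +0.9 kcal/mol, 42%. In 97 of every 100 steps of this step's class the bond that stands in C2-C7's place is further along at the saddle point than the one in C6-O9's, in 0 the other way round; in 3 the two are level or no call can be made; in this step C2-C7 is the further along. Eight of ten or more of the steps of this step's class keep within 11 points of its median; allow for as much on a next step of the class; less far the more downhill that next step is. At the more reliable ωB97M-V/def2-TZVP the median reaction energy for the 1,3-dipolar cycloaddition of nitrous oxide to an alkene would be about -5 kcal/mol in place of +0.9 kcal/mol, so over half of the steps counted for it are downhill, not uphill.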